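The bonds to make in `CS(=O)(=O)[N:3]=[N+:4]=[N-:1].COC[CH:8]=[C:9](C)C>>COC[C@@H:8]1[N:3](S(C)(=O)=O)[N:4]=[N:1][C:9]1(C)C` are N3-C8 and N1-C9. As drawn, from left to right, this step is a 1,3-dipolar cycloaddition of an azide to an alkene. The azide `CS(=O)(=O)[N:3]=[N+:4]=[N-:1]` is methanesulfonyl azide: a methyl group and two oxygens stand on the sulfur, and that sulfur is bonded to N3, one end of the chain N3, N4, N1. As drawn, N4 bears the positive formal charge and N1, the other end of the chain, bears the negative one. The alkene `COC[CH:8]=[C:9](C)C` has its double bond between C8 and C9. C8 carries one hydrogen and a methoxymethyl group, and C9 carries two methyl groups. In the product `COC[C@@H:8]1[N:3](S(C)(=O)=O)[N:4]=[N:1][C:9]1(C)C`, C8-C9 drops to a single bond, N3-N4 drops to a single bond, and a five-membered ring of N3, N4, N1, C9 and C8 closes. C8 is drawn as a stereocentre with a set configuration, and the product carries no formal charges. Every barrier here is an electronic energy at B3LYP-D3(BJ)/def2-SVP; nothing was optimised in a solvent model: the gas-phase geometries are kept, and the energy in such a model is computed on them as they are; every barrier is taken from the separated molecules. This step has a barrier of 8.0 kcal/mol in the gas phase and one of 9.6 kcal/mol in a conductor-like polarizable continuum model of toluene, a shift of +1.6 kcal/mol with the change of medium. Looking at all 759 counted steps of this class, the shifts centre on a median of +0.9 kcal/mol, with eight of ten inside +0.4 kcal/mol to +1.6 kcal/mol; this step belongs to those counted and lies at the upper edge of that span. Where a further step of this class comes in, the barrier in the gas phase plus 0.9 kcal/mol serves as the estimate of the one in the conductor-like model of toluene; that estimate has a margin of 0.7 kcal/mol, the farthest that the span runs from its median; the margin is as wide as the shift scatters in the class and says nothing of a model's accuracy; the margin of this class is larger than half of its median shift (0.7 kcal/mol against 0.9 kcal/mol): in eight of ten counted steps the barrier shifts the same way, by +0.4 kcal/mol at one end and +1.6 kcal/mol at the other. This step's barrier by the rule is 8.0 kcal/mol plus 0.9 kcal/mol, which is 8.9 kcal/mol; the calculation in the conductor-like model of toluene gives 9.6 kcal/mol; the two lie 0.7 kcal/mol apart, inside the margin; had nothing been added, 1.6 kcal/mol would lie between the two. With the geometries unchanged, a better level, ωB97M-V/def2-TZVP, gives this step a gas-phase barrier of 17.4 kcal/mol.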